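Two substituents can be read off the step `C[C@H:4]1[N:3]=[N:9][CH2:8][CH:1]=[C:2]1F>>C/[CH:4]=[C:2](/F)[CH:1]=[CH2:8].[N:3]#[N:9]`: a methyl group on C4 and a fluorine atom on C2. C4 also carries one hydrogen and is the stereocentre of the reactant as drawn. C2 carries no hydrogen, and it is bonded directly to C4, which places the two substituted carbons next to each other. C1 carries one hydrogen, and C8 is a methylene carbon with two hydrogens. N3 and N9 carry no substituent; N3 is bonded to C4, and N9 is bonded to C8. The step drawn here, read from left to right, is a retro-Diels-Alder loss of dinitrogen from a 3,6-dihydropyridazine to a diene.

The reactant `C[C@H:4]1[N:3]=[N:9][CH2:8][CH:1]=[C:2]1F` is a six-membered ring, read round as C4, N3, N9, C8, C1, C2 and back to C4. It holds two double bonds: N9-N3 between the nitrogens and C2-C1 between carbons. The fluorine atom therefore sits on a carbon of that carbon-carbon double bond, and the methyl group sits on a ring carbon bonded to nitrogen.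

Reading across to the products, two bonds break: C4-N3 breaks and C8-N9 breaks. These are the two links between the nitrogen pair and the carbon chain, and with both gone the pair leaves as dinitrogen `[N:3]#[N:9]`, in which N9-N3 rises to a triple bond. The four ring carbons remain joined as the open chain of the diene `C/[CH:4]=[C:2](/F)[CH:1]=[CH2:8]`. In that chain C4-C2 rises to a double bond, C1-C8 rises to a double bond, and C2-C1 drops to a single bond. No pair of atoms becomes bonded that was unbonded in the reactant; each change among the carbons is a change of order between neighbours.

The substituents stay on their carbons. The carbons of the diene run C8, C1, C2, C4: C8 is the unsubstituted methylene terminus, C1 is an inner carbon with one hydrogen, C2 is the inner carbon bearing fluorine, and C4 is the terminus bearing the methyl group. The two breaking bonds differ as drawn: C4-N3 starts from the carbon bearing the methyl group, and C8-N9 starts from the methylene carbon.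

Counted from the minimum at the reactant end of the path, the energies are electronic, at B3LYP-D3(BJ)/def2-SVP in the gas phase; how far a bond has come is measured by the share made of its change in Wiberg bond order from end to end of the path. 12.2 kcal/mol is the barrier, -32.6 kcal/mol the reaction energy. At the saddle point C4-N3 measures 1.89 Å (bond order 0.54) and C8-N9 measures 1.81 Å (bond order 0.60). The 274 steps of its class, computed alike, have a median of 38% for how far the two breaking bonds have come at the saddle point, and eight of ten lie between 35% and 41%; here it is 41% on the mean: this step lies at the upper edge of that span, within a point of its end. These steps split at their median reaction energy, -31.5 kcal/mol: the more downhill half has its saddle points at a median of 38%, the other half at 39%: within a point of each other: in this class the two halves do not part; this step is of the more downhill half. Taken class by class, 87 classes computed alike: the classes' saddle points lie at a median of 27% in the third with the most downhill median reaction energies (-107.9 kcal/mol to -31.5 kcal/mol), 39% in the middle third, 51% in the third at the uphill end (-9.5 kcal/mol to +39.7 kcal/mol); this step's class, at -31.5 kcal/mol, belongs to the first third; for related steps textbooks know this direction, the more downhill the earlier the saddle point, as the Hammond postulate. Eight of ten or more of the steps of this step's class keep within 3 points of its median; allow for as much on a next step of the class.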